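What can be read off the drawing before any number is trusted? The bromo member is `Br[C:4]([CH:6]=[CH2:5])=[CH2:3].C/[N:8]=[CH:2]/C1OCCO1>>C[N:8]1[CH2:3][C:4](Br)=[CH:6][CH2:5][C@H:2]1C1OCCO1`. In the methyl member the diene is `[CH2:5]=[CH:6][C:4](=[CH2:3])C`, and the imine `C/[N:8]=[CH:2]/C1OCCO1` serves in both. Two bonds form, C5-C2 and C3-N8, and the product carries a six-membered ring. The group that varies sits on C4. That atom forms neither new bond: it stands next to C3, one end of the diene, and C6 lies between it and C5. The imine carbon C2 carries the acetal ring, and N8 carries a methyl group of its own in both members.

What should this swap do? From the structures one would expect the filled orbital of the diene to reach the empty orbital of the imine. The forecaster reasoned that methyl on C4 would push electron density into the diene and raise its filled orbital. It reasoned that this would shorten the energy gap to the imine. The forecaster argued that bromine would pull that orbital down and make the diene a poorer nucleophile toward the imine carbon. The forecaster concluded that the methyl member would have the lower barrier, and it expected a definite gap between the two.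

The setting, unless another is named: electronic energy, ωB97M-V/def2-TZVP//B3LYP-D3(BJ)/def2-SVP, the gas phase, with a barrier measured from the separated molecules. On the order of the two barriers, the blind forecast that the methyl member would have the lower barrier does not hold: the barrier in electronic energy above the separated molecules at ωB97M-V/def2-TZVP//B3LYP-D3(BJ)/def2-SVP in the gas phase for the bromo member, 20.4 kcal/mol, is lower than that for the methyl member, 22.8 kcal/mol. How far apart do they stand? The barrier in electronic energy above the separated molecules at ωB97M-V/def2-TZVP//B3LYP-D3(BJ)/def2-SVP in the gas phase of the methyl member lies 2.4 kcal/mol above that of the bromo member. The blind forecast of 1.5 kcal/mol for the gap by which the methyl member would lie below the other, both barriers taken in electronic energy above the separated molecules at ωB97M-V/def2-TZVP//B3LYP-D3(BJ)/def2-SVP in the gas phase, came out 3.9 kcal/mol too large.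

What do the two transition states look like? The group stands beside C3. The bond to ask about next is C3-N8, then C5-C2 at the other end of the diene. What has to be known is how far each has come and what charge its atoms carry. The bond orders are of Wiberg's kind, in the IAO basis and the charges are IAO charges, at B3LYP-D3(BJ)/def2-SVP. For these two bonds and their four atoms, the two members are about the same in the mean share of their change in bond order that the two forming bonds have made, the charge on C5, the charge on C3, the charge on C2 and the charge on N8, all at the transition state.

What is left to compare? One measure is how evenly the two bonds change. The synchronicity at the transition state of the methyl member, 0.93, is larger than that at the transition state of the bromo member, 0.86. And where on the path does the saddle point stand? The transition state is early in both members.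

Where does the step end? C6-C4 rises to a double bond while C3-C4, C5-C6 and C2-N8 drop to single bonds, and C4 keeps its group. What energy separates the two sides of the reaction? The reaction energy in electronic energy between the separate, relaxed molecules of the two sides at ωB97M-V/def2-TZVP//B3LYP-D3(BJ)/def2-SVP in the gas phase for the methyl member, -35.1 kcal/mol, is higher than that for the bromo member, -37.2 kcal/mol.

A last check repeats the barrier comparison at the level of the geometries. The barrier in electronic energy above the separated molecules at B3LYP-D3(BJ)/def2-SVP in the gas phase for the methyl member, 14.5 kcal/mol, is higher than that for the bromo member, 12.1 kcal/mol.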